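Which bonds change in `C[CH2:2]CC(O)(O)[CH:4]=[O:3]>>C[CH:2]1CC(O)(O)[CH:4]1[OH:3]`, how far does the barrier of this step move between two kinds of calculation, and where does that place it among steps of its class?

C2-C4 and O3-H2 have to be made, C2-H2 has to be broken, and C4-O3 drops to a single bond. Its class: steps of two public data sets, computed anew, in which bonds between the same elements form, break and change their order in the same pattern.

The reactant is an open-chain aldehyde of five carbons, neutral as drawn. C4 is the aldehyde carbon: it bears one hydrogen, carries O3 by a double bond, and is joined to a carbon with two hydroxyl groups. That diol carbon is joined in turn to a methylene group, and the methylene group to C2. C2 is a second methylene carbon; it bears H2, one further hydrogen and the terminal methyl group. The atoms to be joined lie at the two ends of a stretch of four carbons: C2, the methylene carbon, the diol carbon and C4. H2 passes from carbon to oxygen within the one molecule, and no second molecule enters the step. The two hydroxyl groups and the methyl group take part in none of these bond changes. The product, an isomer of the reactant, is a cyclobutane: the new C2-C4 bond closes a ring of four carbons, C2 now bears the methyl group and one hydrogen, and C4 bears one hydrogen and a hydroxyl group made up of O3 and the former H2. At the saddle point the reacting atoms form a ring of four atoms.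

Gas phase, electronic energies, barriers from the minimum at the reactant end of the path; the geometries come from B3LYP-D3(BJ)/def2-SVP. 0.0 kcal/mol: by so much this step's barrier moves from B3LYP/def2-SVP, 86.2 kcal/mol, to B3LYP-D3(BJ)/def2-SVP, 86.2 kcal/mol. Its class, 95 steps computed alike, has a median of -0.5 kcal/mol for that change, with eight of ten from -1.4 kcal/mol to 0.0 kcal/mol: this step lies at the upper edge of that span. Between B3LYP/def2-SVP and B3LYP-D3(BJ)/def2-SVP the class's median move is small, -0.5 kcal/mol: on a next step of this class computed alike it is the allowance that counts: 0.9 kcal/mol around the barrier at B3LYP/def2-SVP with the median added, as in eight of ten or more of these steps. On this step itself 86.2 kcal/mol with the median added gives 85.7 kcal/mol, 0.5 kcal/mol from the 86.2 kcal/mol at B3LYP-D3(BJ)/def2-SVP: within that allowance; with nothing added the two barriers lie 0.0 kcal/mol apart; this step is itself among the 95 steps counted.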